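We write the step on the board: `CC(C)Cc1csc2nc(C(N3CCN(C4CCCC4)C(C3)=O)=O)[c:6](n12)[Cl:5].Fc1cc[c:9](cc1)[O-:7]>>c1[c:9]([O:7][c:6]2n3c(CC(C)C)csc3nc2C(=O)N2CCN(C(=O)C2)C2CCCC2)ccc(F)c1.[Cl-:5]`.

From the structures alone, the forecaster's first thought was that C6 would not be a strongly activated electrophile. The forecaster reasoned that its five-membered ring should be fairly electron-rich, with the bridgehead nitrogen next to it donating its lone pair.

In kind, the step is an attack by an anionic nucleophile at an aromatic carbon that carries a halogen.

Reading across the arrow, C6 bears Cl5 in the reactant and O7 carries the negative charge; in the products O7 is bonded to C6 and Cl5 is chloride. C6-O7 forms and C6-Cl5 breaks.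

The forecaster reasoned that the neighbouring carboxamide carbonyl would give the main help. It reasoned that attack at C6 would push negative charge onto the adjacent ring carbon, where the carbonyl could take it up. The forecaster judged that activation too weak to give a stable addition intermediate with chloride attached. The forecaster expected a single passage, with the oxygen arriving as the chlorine departs.

The forecaster reasoned that the delocalised phenoxide would be a moderate nucleophile. It reasoned that ion-dipole contacts and hydrogen-type contacts with ring and amide hydrogens would bind the partners well, though it was mistaken about amide hydrogens, as both amides are tertiary and have no N-H. The forecaster concluded that losing these contacts would cost energy, and from such costs it inferred a figure for the free energy barrier. The forecaster expected C6-O7 to be clearly longer at the saddle point than in the product. It reasoned that C6-Cl5 should be clearly stretched there.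

Now we turn to the calculation.

A neural network potential named OrbMol v2 supplied energies and geometries.

The scale is gas-phase free energy (298 K and 1 atm, Grimme's treatment of low modes), from the partners' complex.

For the whole step we write down a -13.5 kcal/mol reaction energy from one end of the path to the other, with the products still together as one complex. Next comes the climb, with a barrier of 16.1 kcal/mol. The blind guess of 20.0 kcal/mol for the barrier turned out 3.9 kcal/mol too high. Only one starting conformer and arrangement of the partners was followed.

Now the bonds. Bond orders (Wiberg) and charges were computed with GFN2-xTB. The saddle point carries a C6-O7 bond order of 0.45 at the transition state, a C6-Cl5 bond order of 0.91 and a C9-O7 bond order of 1.19. Between the two partners, the substrate has taken up electron density at the transition state, and the 4-fluorophenoxide has given up electron density at the saddle point.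

On the new bond, the product has C6-O7 measuring 1.35 Å at the end of the path, and the saddle point has C6-O7 of length 1.81 Å in the transition state. The forecast of 1.90 Å for C6-O7 turned out 0.09 Å too long.

Turning to chlorine, the reactant shows C6-Cl5 of length 1.70 Å at the start of the path, and the saddle point shows C6-Cl5 of length 1.78 Å in the transition state. The guess of 2.10 Å for C6-Cl5 turned out 0.32 Å too long. The potential stands in for ωB97M-V with def2-TZVPD. One shift fitted to DFT on related steps lowered the energy of the saddle point by three tenths of a kcal/mol.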